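The bonds to be made and broken can be read off the drawn step, `C[C:1](C)(c1cc(F)cc(F)c1)[C:9](=[O:4])[N-:2][Br:7]>>C[C:1](C)(c1cc(F)cc(F)c1)[N:2]=[C:9]=[O:4].[Br-:7]`: C1-N2 forms, while C1-C9 and N2-Br7 break. As drawn, from left to right, this step is a Hofmann rearrangement of an N-haloamide anion to an isocyanate and a halide ion. C1 carries two methyl groups and a phenyl ring with two fluorine atoms, and it is bonded to the carbonyl carbon C9, which also holds O4 and N2. N2 bears the bromine atom Br7 and the formal negative charge. On the product side C1 is bonded to N2, C9-N2 rises to a double bond, and bromide stands apart as a free ion. Two questions stay open from the drawing alone. Do the migration of C1 and the loss of bromide belong to one passage over a single saddle point? And where, between the two ends, does that saddle point lie?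

The path has a single stage, and this is a central transition state. The optimised saddle point, with a single imaginary frequency of 429i cm-1, has lengths of 2.27 Å for C1-N2 and 1.87 Å for C1-C9 and 2.49 Å for N2-Br7 at the transition state. Against these stand C1-C9 at 1.57 Å at the reactant end of the path and N2-Br7 at 1.96 Å, and the new bond reaches C1-N2 at 1.45 Å at the product end of the path.

By bond order is meant the Wiberg bond order in the IAO basis, by charge the IAO charge, at B3LYP-D3(BJ)/ma-def2-SVP (with p functions on hydrogen). How far has each bond come on that scale? C1-N2 has made 19% of its change in bond order at the transition state, C1-C9 has made 47% of its change in bond order and N2-Br7 has made 60% of its change in bond order. As for the sequence, along the path N2-Br7 changes before C1-N2, and along the path C1-N2 lags behind C1-C9. In the product C9 is doubly bonded to both N2 and O4. The saddle point shows a bond order of 1.81 for C9-N2 at the transition state and a bond order of 1.59 for C9-O4.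

Which atom holds the negative charge on the way across? As drawn, it stands on N2 in the reactant and on Br7 in the product. Br7 carries -0.10 e on Br7 at the reactant end of the path and -0.64 e on Br7 at the transition state. N2 carries -0.57 e on N2 at the reactant end of the path and -0.39 e on N2 at the transition state.

How high is this passage, and where does the step end? Unless the sentence names something else, read every energy as free energy (low modes after Grimme, 1 atm) at ωB97M-V/def2-TZVP on geometries from B3LYP-D3(BJ)/ma-def2-SVP (with p functions on hydrogen) in a conductor-like polarizable continuum model of water and every barrier as measured from the minimum at the reactant end of the path; the geometries were optimised in that medium too. The calculation finds a barrier that comes to 18.4 kcal/mol above the minimum at the reactant end of the path, in free energy (low modes after Grimme, 1 atm) at ωB97M-V/def2-TZVP//B3LYP-D3(BJ)/ma-def2-SVP (with p functions on hydrogen) in a conductor-like polarizable continuum model of water. For the whole step it yields a reaction energy that comes to -44.3 kcal/mol between the minima at the two ends of the path, in free energy (low modes after Grimme, 1 atm) at ωB97M-V/def2-TZVP//B3LYP-D3(BJ)/ma-def2-SVP (with p functions on hydrogen) in a conductor-like polarizable continuum model of water.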